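`C/[N:4]=[C:3](\c1ccccc1Cl)[O:5][C:9](C)=O`

At C3 the reactant has three partners: a phenyl ring with a chlorine on the ring carbon next to the point of attachment, O5 by a single bond, and N4 by a double bond. N4 bears a methyl group, and O5 bears an acetyl group whose carbonyl carbon is C9. The reaction as drawn is `C/[N:4]=[C:3](\c1ccccc1Cl)[O:5][C:9](C)=O>>C[N:4]([C:3](c1ccccc1Cl)=[O:5])[C:9](C)=O`. As drawn, from left to right, this step is a Mumm rearrangement. The reactant is an open-chain isoimide, in which O5 links C3 and C9. The product is an imide: N4 carries the methyl group, the acetyl group through C9, and the chlorobenzoyl group through C3, and O5 is the carbonyl oxygen on C3. The new bond on the product side is N4-C9, and O5-C9 is gone. C3-O5 rises to a double bond, and C3-N4 drops to a single bond. C9 passes from O5 to N4, two atoms linked through C3. In the reactant C9 is the only carbonyl carbon; in the product C3 is one as well. Electronic energies in the gas phase are used throughout; each reaction energy is taken between the reactant and the product, each at its lowest located minimum; only the level of the energy changes: the geometries are those of B3LYP-D3(BJ)/def2-SVP. For this step the calculation gives a reaction energy of -18.6 kcal/mol at B3LYP-D3(BJ)/def2-SVP and of -16.3 kcal/mol at B3LYP-D3(BJ)/def2-TZVP: a shift of +2.3 kcal/mol. For this class (147 counted steps), the median shift is +2.1 kcal/mol and eight of ten fall between +1.2 kcal/mol and +2.8 kcal/mol; this step, one of those counted, lies inside that span. Given a further step of the class, add 2.1 kcal/mol to the value at B3LYP-D3(BJ)/def2-SVP, and the result estimates its reaction energy at B3LYP-D3(BJ)/def2-TZVP, allowing 0.9 kcal/mol, as far as that span reaches from the median; what the margin covers is the shift's spread among the counted steps, not the error of either level. This step by the rule: -18.6 kcal/mol plus 2.1 kcal/mol comes to -16.5 kcal/mol; the calculation at B3LYP-D3(BJ)/def2-TZVP has -16.3 kcal/mol, a gap of 0.2 kcal/mol, inside the margin.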